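What was the forecaster's first thought on seeing this drawing? `CC[n:4]1[n:8][c:1](C2CCCC2)[o:2][c:6]1=O>>CC[N-:4][N+:8]#[C:1]C1CCCC1.O=[C:6]=[O:2]` The forecaster thought that the ring would come apart in one event. As drawn, from left to right, this step is a loss of carbon dioxide from a 1,3,4-oxadiazol-2(3H)-one to a nitrile imine.

Before going further, read the structures with me, the way anybody could with nothing but the drawing in hand. The ring has five atoms: C1, O2, C6, N4 and N8. The ethyl group stands on N4, the cyclopentyl group stands on C1, and C6 carries the carbonyl oxygen. C1 and N8 are doubly bonded in the ring and triply bonded in the product, where N8 bears a positive formal charge and N4 a negative one. Two bonds break, C1-O2 and N4-C6, so C6 leaves with both of its oxygens as carbon dioxide.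

Which of those two bonds should give way more readily? The forecaster reasoned that C1-O2 should be the weaker bond because O2 is bound to a carbon already doubled to N8. It reasoned that the triple bond developing at C1 would help that bond to stretch. The forecaster judged that N4-C6 would resist stretching because donation from the nitrogen lone pair should give it double-bond character. The forecaster pictured a transition state with C1-O2 considerably longer than N4-C6.

And the energy? Losing a strongly bound small molecule should offset the cost of breaking two ring bonds. The forecaster reasoned that the dipole left behind would be a high-energy species. The forecaster concluded that the products should lie uphill, and it reasoned from there to a figure for the barrier. What of the look of the transition state? The forecaster judged that the transition state should be central.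

You have the whole forecast in front of you now, so let us open the calculation. Geometry comes up for inspection before any energy, and you should begin at the start of the path with the two breaking bonds in view. The optimised ring has C1-O2 measuring 1.37 Å at the reactant end of the path and N4-C6 measuring 1.37 Å.

Now move along the path to the saddle point and look at the oxygen end of the ring. The computed structure has C1-O2 measuring 2.56 Å at the transition state. The forecast of 2.05 Å for C1-O2 came out 0.51 Å too short.

And the nitrogen end of the ring? Here the optimised geometry shows N4-C6 measuring 1.63 Å. The forecast of 1.80 Å for N4-C6 came out 0.17 Å too long.

Lengths alone leave open how the electrons are shared out. Two further quantities come in at this point: the bond orders are of Wiberg's kind, in the IAO basis and the charges are IAO charges, at B3LYP-D3(BJ)/def2-SVP. What happens on the ring oxygen? The calculation takes you from O2 with a charge of -0.32 e at the reactant end of the path to O2 with a charge of -0.56 e at the transition state. Its partner across the breaking bond shows C1 with a charge of 0.31 e at the reactant end of the path and C1 with a charge of 0.22 e at the transition state.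

Turn next to the bonding at the saddle point. The two bonds on their way out appear as C1-O2 with a bond order of 0.08 and N4-C6 with a bond order of 0.65. Elsewhere in the ring you read C1-N8 with a bond order of 2.29, C6-O2 with a bond order of 1.56 and N8-N4 with a bond order of 1.23.

How far have the breaking bonds travelled? C1-O2 has covered 92% of the way to its product bond order, while N4-C6 has covered 45% of the way to its product bond order. On average the two breaking bonds stand at 69% of their change in bond order. The blind forecast that the transition state would be central does not hold: the transition state is late.

That leaves the energies, and you need the convention for them before any figure appears: energies are given in enthalpy at PBE0-D3(BJ)/def2-SVP//B3LYP-D3(BJ)/def2-SVP in the gas phase, unless something else is named, and a barrier is counted from the minimum at the reactant end of the path. Take the step as a whole to begin with. From one end of the path to the other, the calculation gives a reaction energy in enthalpy between the minima at the two ends of the path at PBE0-D3(BJ)/def2-SVP//B3LYP-D3(BJ)/def2-SVP in the gas phase that comes to 49.2 kcal/mol.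

How high is the pass on the way there? The path carries a 55.1 kcal/mol barrier in enthalpy above the minimum at the reactant end of the path at PBE0-D3(BJ)/def2-SVP//B3LYP-D3(BJ)/def2-SVP in the gas phase. The blind forecast of 38.0 kcal/mol for the barrier in enthalpy above the minimum at the reactant end of the path at PBE0-D3(BJ)/def2-SVP//B3LYP-D3(BJ)/def2-SVP in the gas phase came out 17.1 kcal/mol too low. For steps of this kind the more reliable ωB97M-V/def2-TZVP puts the reaction energy about 3 kcal/mol lower than PBE0-D3(BJ)/def2-SVP does, which would make it about +46 kcal/mol in enthalpy for this step.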